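`C[C:5](C)=[N+:7]=[N-:4].C/[CH:9]=[CH:1]/C=O`

C5-C1, N4-C9, C5-N7 and C1-C9 are the four bonds in play in `C[C:5](C)=[N+:7]=[N-:4].C/[CH:9]=[CH:1]/C=O>>C[C:5]1(C)[N:7]=[N:4][C@@H:9](C)[C@@H:1]1C=O`. Two of them are new: C5-C1 and N4-C9 form. The other two exist from the start: C5-N7 and C1-C9 each drops to a single bond. No bond breaks outright, and every atom of the two reactants ends up in the one product.

Which atoms are these in the reactants? The diazo compound `C[C:5](C)=[N+:7]=[N-:4]` has C5 as the central carbon between two methyl groups, joined by a double bond to N7, which is joined by a double bond to the terminal N4. As drawn, N7 carries the positive formal charge and N4 the negative one. The aldehyde `C/[CH:9]=[CH:1]/C=O` holds C9 and C1 in its carbon-carbon double bond, drawn trans. C9 bears a methyl group and C1 bears the aldehyde group, whose carbon-oxygen double bond stands unchanged on both sides of the arrow.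

Which end meets which? C5 joins C1, the alkene carbon with the aldehyde group, and N4 joins C9, the alkene carbon with the methyl group. So the two ends of the chain C5, N7, N4 are tied to the two ends of the alkene.

What does the product look like? The product `C[C@@H:9]1[N:4]=[N:7][C:5](C)(C)[C@H:1]1C=O` is a five-membered ring of three carbons and two nitrogens. Reading round it from C5, the ring runs through N7, N4, C9 and C1 and back to C5. The two nitrogens are doubly bonded to one another and bear no formal charge. C5 keeps its two methyl groups, C9 holds its methyl group and a hydrogen, and C1 holds its aldehyde group and a hydrogen. C9 and C1 are stereocentres as drawn.

The transition state of this step has the aldehyde's carbonyl group s-trans to the reacting C1-C9 double bond. How high is the barrier to reach it?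

Energies are electronic, at B3LYP-D3(BJ)/def2-SVP; the barrier is counted from the complex of the two partners; each number in a solvent rests on single points at the gas-phase geometries and is set against the gas phase; 0.5 kcal/mol or less counts as about the same. For this step the calculation finds a barrier of 14.6 kcal/mol in the gas phase.

The conductor-like model lowers the barrier by 1.0 kcal/mol in acetonitrile and lowers it by 0.5 kcal/mol in toluene: the second counts as about the same as in the gas phase. SMD lowers the barrier by 0.9 kcal/mol in acetonitrile and lowers it by 0.3 kcal/mol in toluene: the second counts as about the same as in the gas phase. Which of the two continuum models is used, the conductor-like one or SMD, moves the barrier by no more than 0.5 kcal/mol for either solvent.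

Charges are IAO charges. The labelled atoms are C5, the carbon bearing the two methyl groups, the two nitrogens N7 and N4, C9, the alkene carbon bearing the methyl group, and C1, the alkene carbon bearing the aldehyde group, and at them C5-C1 and N4-C9 form and C5-N7 and C1-C9 each drops to a single bond. The labelled atoms bear about as much charge, whatever its sign, at the transition state as at the reactant end of the path. Of every 100 steps computed alike whose labelled atoms bear about as much charge, signs aside, at the transition state, acetonitrile in the conductor-like model lowers the barrier in 51, leaves it about the same in 33 and raises it in 16: this step is one of the 51 with the lower barrier; in SMD acetonitrile lowers this step's barrier.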